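`CC(C)(C)[C:2](=[CH2:9])[CH-:5][N+:3](C)=[CH2:4]`

The tert-butyl group sits on C2, and C2 also carries the vinyl double bond to C9, an unsubstituted methylene end. C5 links C2 to N3 and carries one hydrogen and the formal negative charge. N3 carries a methyl group and the formal positive charge, and its double bond runs to C4, a second methylene end. The reaction as drawn is `CC(C)(C)[C:2](=[CH2:9])[CH-:5][N+:3](C)=[CH2:4]>>CC(C)(C)[C:2]1=[CH:5][N:3](C)[CH2:4][CH2:9]1`.

The step drawn here, read from left to right, is a 1,5-electrocyclisation of a C-vinyl azomethine ylide.

What changes in the drawing? C4-C9 forms and closes a ring of five atoms: C2, C5, N3, C4 and C9. C2-C9 drops to a single bond, N3-C4 drops to a single bond, and C5-C2 rises to a double bond. The product carries no formal charges.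

How high is the saddle point on the way to this ring? And how does that number move with the level of theory and with the medium? Throughout, energies are given in electronic energy at ωB97M-V/def2-TZVP//B3LYP-D3(BJ)/def2-SVP in the gas phase, unless something else is named, and a barrier is counted from the reactant at its lowest located minimum. On that footing the ring closure has a barrier in electronic energy above the reactant at its lowest located minimum at ωB97M-V/def2-TZVP//B3LYP-D3(BJ)/def2-SVP in the gas phase that comes to 9.6 kcal/mol.

What happens to this barrier when the geometries stay and the level of theory changes? On the geometries optimised at B3LYP-D3(BJ)/def2-SVP, the saddle point's and those of the minima on both sides, the barrier in electronic energy above the reactant at its lowest located minimum in the gas phase comes to 9.9 kcal/mol at B3LYP-D3(BJ)/def2-SVP, 9.3 kcal/mol at M06-2X/6-31G(d), 10.0 kcal/mol at ωB97X-D/6-311+G(d,p) and 9.6 kcal/mol at ωB97M-V/def2-TZVP.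

How far do the other levels stand from the one that produced the geometries? In electronic energy in the gas phase, the change from B3LYP-D3(BJ)/def2-SVP to M06-2X/6-31G(d)//B3LYP-D3(BJ)/def2-SVP moves the barrier, counted from the reactant at its lowest located minimum, by 0.6 kcal/mol, which counts as about the same. Then, in electronic energy in the gas phase, the change from B3LYP-D3(BJ)/def2-SVP to ωB97X-D/6-311+G(d,p)//B3LYP-D3(BJ)/def2-SVP moves the barrier, counted from the reactant at its lowest located minimum, by 0.1 kcal/mol, which counts as about the same.

What happens once a continuum surrounds the molecule? Two solvents were treated, each with two models. Going from the gas phase to a conductor-like polarizable continuum model of acetonitrile at B3LYP-D3(BJ)/def2-SVP, in electronic energy, moves the barrier, counted from the reactant at its lowest located minimum, by 0.5 kcal/mol, which counts as about the same. With the second model of that solvent, going from the gas phase to the SMD (solvation model based on density) continuum model of acetonitrile at B3LYP-D3(BJ)/def2-SVP, in electronic energy, moves the barrier, counted from the reactant at its lowest located minimum, by 0.2 kcal/mol, which counts as about the same. Turning to the other solvent, going from the gas phase to a conductor-like polarizable continuum model of toluene at B3LYP-D3(BJ)/def2-SVP, in electronic energy, moves the barrier, counted from the reactant at its lowest located minimum, by 0.2 kcal/mol, which counts as about the same. With its second model, going from the gas phase to the SMD (solvation model based on density) continuum model of toluene at B3LYP-D3(BJ)/def2-SVP, in electronic energy, moves the barrier, counted from the reactant at its lowest located minimum, by 0.3 kcal/mol, which counts as about the same.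

Where does the step lead? It ends at the neutral ring `CN1C=C(C(C)(C)C)CC1`. The ring closure has a reaction energy of -41.8 kcal/mol in electronic energy between the minima at the two ends of the path at B3LYP-D3(BJ)/def2-SVP in the gas phase. The same step has a reaction energy of -47.7 kcal/mol in electronic energy between the minima at the two ends of the path at ωB97M-V/def2-TZVP//B3LYP-D3(BJ)/def2-SVP in the gas phase.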